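The ring to look at: at the saddle point of `C[C:6](N)=[CH2:5].C/[N:4]=[CH:3]/N>>C[N:4]1[C:6](C)(N)[CH2:5][CH:3]1N` the reacting atoms form a ring of four atoms, C3, N4, C6 and C5. Reading the left side, `[CH2:5]=[C:6](C)N` has its carbon-carbon double bond running from C6, which carries the methyl and amino groups, to the methylene end C5. In `C/[N:4]=[CH:3]/N` the double bond runs from N4, which carries a methyl group, to C3, which carries an amino group and one hydrogen. On the right, `C[N:4]1[CH:3](N)[CH2:5][C:6]1(C)N` is a four-membered ring of three carbons and one nitrogen. To get there, C3-C5 forms and N4-C6 forms, and C6-C5 drops to a single bond and C3-N4 drops to a single bond.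

Note for when I come back to this: the saddle point and the minima on both sides were optimised at B3LYP-D3(BJ)/def2-SVP, and every other level here is a single point on those geometries. What stays open? How high is the barrier at that level? What does the dispersion term do to it? What does each of the other levels do to it, in which direction and by how many kcal/mol?

Before any energy, the convention: what follows is electronic energy at B3LYP-D3(BJ)/def2-SVP in the gas phase wherever nothing else is named, with each barrier counted from the separated molecules.

Shifts come ahead of barriers in these notes. The dispersion term comes up at the geometry's own level. At B3LYP-D3(BJ)/def2-SVP, in electronic energy, the D3(BJ) dispersion term lowers the barrier, counted from the separated molecules, by 7.7 kcal/mol. Two further levels differ from that one in functional and in basis set, going by their names. In electronic energy in the gas phase, the change from B3LYP-D3(BJ)/def2-SVP to M06-2X/def2-TZVP//B3LYP-D3(BJ)/def2-SVP raises the barrier, counted from the separated molecules, by 5.4 kcal/mol. For the other of the pair, in electronic energy in the gas phase, the change from B3LYP-D3(BJ)/def2-SVP to ωB97M-V/def2-TZVP//B3LYP-D3(BJ)/def2-SVP raises the barrier, counted from the separated molecules, by 4.1 kcal/mol.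

Now the barriers themselves, in that same order of levels. The geometry's own level carries a 48.9 kcal/mol barrier in electronic energy above the separated molecules at B3LYP-D3(BJ)/def2-SVP in the gas phase. The single point with the dispersion term left off carries a 56.6 kcal/mol barrier in electronic energy above the separated molecules at B3LYP/def2-SVP//B3LYP-D3(BJ)/def2-SVP in the gas phase. The next single point carries a 54.3 kcal/mol barrier in electronic energy above the separated molecules at M06-2X/def2-TZVP//B3LYP-D3(BJ)/def2-SVP in the gas phase. The last single point carries a 53.0 kcal/mol barrier in electronic energy above the separated molecules at ωB97M-V/def2-TZVP//B3LYP-D3(BJ)/def2-SVP in the gas phase.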